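`C[Si](C)(C)C[n:7]1[n:2][c:3](C)[o:8][c:1]1=O>>C[Si](C)(C)C[N-:7][N+:2]#[C:3]C.O=[C:1]=[O:8]`

`C[c:3]1[n:2][n:7](-c2ccoc2)[c:1](=O)[o:8]1>>C[C:3]#[N+:2][N-:7]c1ccoc1.O=[C:1]=[O:8]`

One class holds both reactions shown: taken from left to right as drawn, either one is a loss of carbon dioxide from a 1,3,4-oxadiazol-2(3H)-one to a nitrile imine.

The single change between the two structures stands on N7: the (trimethylsilyl)methyl member carries a (trimethylsilyl)methyl group there, the 3-furyl member a 3-furyl group. The left-hand side of each reaction is one molecule, a five-membered ring of two nitrogen atoms, two carbon atoms and one oxygen atom, with a carbonyl group in the ring. The right-hand side is two molecules: an open-chain nitrile imine and carbon dioxide. Around the ring run N7, N2, C3, O8 and C1, and C1 closes back onto N7 and bears the carbonyl oxygen. In both members C3-O8 and N7-C1 break, and the ring is gone. C1-O8 rises to a double bond in the carbon dioxide. C3-N2 is drawn as a triple bond on the right-hand side, where N2 bears a formal positive charge and N7 a formal negative charge. The changed group is bonded directly to N7 on both sides, on an atom whose bond breaks: a ring atom on the left-hand side, the end of the chain on the right-hand side. The atom that joins it to N7 is a methylene carbon bearing silicon in the (trimethylsilyl)methyl member and a furan ring carbon in the 3-furyl member.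

The four reaction energies are electronic energies, computed for the gas phase; a difference of 1.0 kcal/mol or less is too close to call; above that, the lower reaction energy is the more negative or less positive one; either member's reaction energy is a difference between the separate, relaxed molecules of the two sides: right-hand side less left-hand side; the four numbers rest on the structures optimised at B3LYP-D3(BJ)/def2-SVP. At B3LYP-D3(BJ)/def2-SVP the (trimethylsilyl)methyl member shows a reaction energy of 50.4 kcal/mol, the 3-furyl member one of 45.9 kcal/mol; the two differ by 4.5 kcal/mol, with the 3-furyl member the lower. The reaction energies at ωB97M-V/def2-TZVP are 54.5 kcal/mol (the (trimethylsilyl)methyl member) and 51.0 kcal/mol (the 3-furyl member): a difference of 3.5 kcal/mol, and the 3-furyl member lies lower. Run the 3-furyl member's reaction forwards and the (trimethylsilyl)methyl member's backwards, on paper: the energy of that exchange is the 3-furyl member's reaction energy less the (trimethylsilyl)methyl member's. From B3LYP-D3(BJ)/def2-SVP to ωB97M-V/def2-TZVP, +4.1 kcal/mol is the shift of the (trimethylsilyl)methyl member's reaction energy and +5.1 kcal/mol that of the 3-furyl member's; the difference reads -4.5 kcal/mol at B3LYP-D3(BJ)/def2-SVP and -3.5 kcal/mol at ωB97M-V/def2-TZVP and so changes by 1.0 kcal/mol. Within the class (86 counted pairs from 41 reactions), a pair's difference changes by a median of 0.2 kcal/mol, against 4.2 kcal/mol for a reaction energy alone, both as sizes; in eight pairs out of ten the change is 0.6 kcal/mol or less; 49 pairs can be ranked at B3LYP-D3(BJ)/def2-SVP, and at ωB97M-V/def2-TZVP the ranking is unchanged in 49, reversed in none and lost, as too close, in none; the pairs counted for the class include this pair. On a further pair from this class, no correction is applied: the difference at B3LYP-D3(BJ)/def2-SVP is taken over at ωB97M-V/def2-TZVP, and eight times out of ten that misses by 0.6 kcal/mol or less; in 49 of the 49 ranked pairs the lower member stays the same; a difference changes by 0.2 kcal/mol in the median, a reaction energy on its own shifts by 4.2 kcal/mol: at least twice as much; whether either level is right in itself, these counts do not say. The rule, applied to this pair, misses by 1.0 kcal/mol, outside the 0.6 kcal/mol allowed; and the 3-furyl member keeps the lower reaction energy from B3LYP-D3(BJ)/def2-SVP to ωB97M-V/def2-TZVP.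

How often such an estimate holds was counted on some computed cases of the class; for further cases it may hold less often.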